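How close can someone get to this step's barrier and transition state from the structures alone?

Let us take it slowly. The forecaster could see the structures, the bonds that change, the level and the medium; it could see no number of the calculation. Here is the step as drawn, with the reacting atoms numbered: `COC(=O)[CH:4]=[N+:8]=[N-:7].C1COC(C[C:1]#[CH:3])O1>>COC(=O)[C@H:4]1[N:8]=[N:7][CH:3]=[C:1]1CC1OCCO1`.

The step drawn here, read from left to right, is a 1,3-dipolar cycloaddition of a diazo compound to an alkyne.

Partner A is `COC(=O)[CH:4]=[N+:8]=[N-:7]`, which bears C4, N7 and N8, and partner B is `[CH:3]#[C:1]CC1OCCO1`, which bears C1 and C3. Read the left side atom by atom. C4 carries the ester group and one hydrogen, and a double bond joins it to N8, which bears the positive formal charge. N8 is joined in turn to N7, which bears the negative formal charge. In partner B, a triple bond joins C1 to C3. C3 is the terminal carbon and carries one hydrogen. C1 carries a methylene group. That group leads to a ring of five atoms with two oxygens in it. Now the right side. Two bonds form, C4-C1 and N7-C3. The product holds a new ring of five atoms. C4-N8 drops to a single bond. The triple bond C1-C3 is drawn as a double bond in the product.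

From these drawings the forecaster reasoned toward a barrier. It reasoned that the ester group on C4 should lower the orbital energies of the dipole and activate the step. It thought that a triple bond should be a stiff partner and a less reactive one than a double bond. From those two thoughts it guessed a barrier height.

The forecaster expected C4-C1 to be somewhat shorter at the transition state than N7-C3. It reasoned that the two carbons should already interact strongly through the ester-polarized dipole. It thought that N7-C3 would form to a softer terminal position. From this it guessed a length for each bond. It expected both distances to stay far from their product values. It expected only a mild bend in the alkyne. The forecaster concluded that the transition state would be early.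

Now for the calculation, and the lengths come first. The optimised structure has a C4-C1 distance of 2.26 Å at the transition state. The forecast of 2.22 Å for C4-C1 came out 0.04 Å too short, which counts as a hit. The path ends with a C4-C1 distance of 1.51 Å at the product end of the path.

The second new bond comes next. Here the saddle point has an N7-C3 distance of 2.19 Å at the transition state. The forecast of 2.40 Å for N7-C3 came out 0.21 Å too long. The guess that C4-C1 would be shorter than N7-C3 at the transition state did not hold. The path ends with an N7-C3 distance of 1.42 Å at the product end of the path.

Now the bond orders. The charges are IAO charges and the bond orders are of Wiberg's kind, in the IAO basis, at B3LYP-D3(BJ)/def2-SVP. The computed saddle point carries a C4-C1 bond order of 0.30 at the transition state and an N7-C3 bond order of 0.32. Among the bonds already present, it has a C4-N8 bond order of 1.25, a C1-C3 bond order of 2.52 and an N8-N7 bond order of 2.29.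

How far have the new bonds come? C4-C1 stands at 30% of its change in bond order, and N7-C3 stands at 28% of its change in bond order. The two forming bonds have made 29% of their change in bond order on average. On the look of the saddle point, the blind forecast that the transition state would be early holds: the transition state is early. At the transition state, C4-C1 and N7-C3 are about equally far along, and along the path the bonds change in one stage.

Charge is the next question. Partner A has given up 0.04 e of charge at the transition state, and partner B has taken up 0.04 e of charge at the transition state. C4 itself carries a charge of -0.28 e on C4 at the reactant end of the path and a charge of -0.18 e on C4 at the transition state.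

That leaves the energy. Energies are given in enthalpy at ωB97M-V/def2-TZVP//B3LYP-D3(BJ)/def2-SVP in the gas phase and a barrier is counted from the separated molecules, unless something else is named. Over the whole step, the computed result is a reaction energy of -47.9 kcal/mol in enthalpy between the separate, relaxed molecules of the two sides at ωB97M-V/def2-TZVP//B3LYP-D3(BJ)/def2-SVP in the gas phase.

The climb can be split into what each partner pays for its distortion and what the contact between them brings. The 22.0 kcal/mol of electronic energy to distort partner A, the 12.9 kcal/mol of electronic energy to distort partner B and the electronic interaction energy of -22.4 kcal/mol between them add up to the barrier of 12.5 kcal/mol in electronic energy above the separated molecules at B3LYP-D3(BJ)/def2-SVP in the gas phase. The electronic distortion energy of partner B at B3LYP-D3(BJ)/def2-SVP in the gas phase, 12.9 kcal/mol, is smaller than that of partner A, 22.0 kcal/mol.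

Turning to the enthalpy, the calculation arrives at a barrier of 19.1 kcal/mol in enthalpy above the separated molecules at ωB97M-V/def2-TZVP//B3LYP-D3(BJ)/def2-SVP in the gas phase. The blind forecast of 15.5 kcal/mol for the barrier in enthalpy above the separated molecules at ωB97M-V/def2-TZVP//B3LYP-D3(BJ)/def2-SVP in the gas phase came out 3.6 kcal/mol too low.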